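How far does the barrier of this hydroxyl shift depend on the calculation, and what should I allow for on the next step of its kind?

Let us take it from the drawing, which runs `C1N[C@H]1[C:9]#[C:6][CH2:1][OH:3]>>C1N[C@H]1[C:9](=[C:6]=[CH2:1])[OH:3]`. The steps classed with this one are steps that start from one molecule, taken from two public data sets and computed anew; they share one pattern of bonds with it: a carbon-oxygen bond forms, a carbon-oxygen bond breaks, a carbon-carbon single bond becomes a double bond and a carbon-carbon triple bond becomes a double bond. Of a structure only the changing bonds, and which of them have an atom in common, decide on membership; 8 non-hydrogen atoms is the largest member's size.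

Look at the reactant, a neutral alcohol with a carbon-carbon triple bond. C1 is a methylene carbon that bears the hydroxyl oxygen O3 and is joined to the alkyne carbon C6. C6 carries no hydrogen, and its triple bond runs to C9. C9 carries no hydrogen either, and its other neighbour is a ring carbon, a stereocentre bearing one hydrogen. That ring has three members: this carbon, a methylene carbon and a nitrogen bearing a hydrogen.

In the step, O3-C1 breaks and O3-C9 forms. C1-C6 rises to a double bond and C6-C9 drops to a double bond. In the calculation, O3, C1, C6 and C9 form a ring of four atoms at the saddle point. What is new in the product is an allene with its hydroxyl group on C9: C1 is now a terminal methylene, C6 stands between two double bonds, and C9 bears the oxygen and the ring.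

Electronic energies in the gas phase, barriers from the minimum at the reactant end of the path; both levels on geometries from B3LYP-D3(BJ)/def2-SVP. This step's barrier reads 72.5 kcal/mol at M06-2X/def2-TZVP and 66.7 kcal/mol at ωB97M-V/def2-TZVP, a move by -5.8 kcal/mol. The 34 steps of its class computed alike show -5.3 kcal/mol in the median for that change, eight of ten between -6.0 kcal/mol and -4.7 kcal/mol: this step lies inside that span. What to allow for on a next step of this class computed alike: 0.7 kcal/mol around the barrier at M06-2X/def2-TZVP with the class's median added, as in eight of ten or more of these steps. This step's own two misses: 5.8 kcal/mol with nothing added, 0.5 kcal/mol with the median added (67.2 kcal/mol against 66.7 kcal/mol); the second is within the allowance. The 34 steps counted include this step.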